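Bonds to make and break in `c1ccc([NH2+:9][BH3-:5])cc1.C/[CH:4]=[N:2]/C>>c1ccc([NH:9][BH2:5])cc1.C[CH2:4][NH:2]C`: H9-N2 and H5-C4 form, H9-N9 and B5-H5 break. The step drawn here, read from left to right, is a transfer of two hydrogens from an amine borane to an imine.

Take the amine borane, `[BH3-:5][NH2+:9]c1ccccc1`, to start with. N9 carries a phenyl ring, a six-membered carbon ring attached through one of its carbons, plus two hydrogens, one of them H9, and its fourth bond goes to B5. B5 holds three hydrogens, one of them H5. As drawn, N9 has a formal plus charge and B5 a formal minus charge, and the molecule as a whole is neutral.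

Now the imine, `C/[CH:4]=[N:2]/C`, which has no formal charges. C4 bears a methyl group and one hydrogen and is double-bonded to N2. N2 bears a methyl group and has no hydrogen on it.

The two atoms that give up a hydrogen, N9 and B5, are bonded to each other. The two that take one, N2 and C4, are bonded to each other as well. Nothing changes at the phenyl ring or at the two methyl groups.

In `C[CH2:4][NH:2]C`, a secondary amine, N2 now bears the former H9, C4 now bears the former H5 beside its original hydrogen and methyl group, and C4-N2 drops to a single bond. In `[BH2:5][NH:9]c1ccccc1`, N9 is left with the phenyl ring, one hydrogen and B5, while B5 is left with N9 and two hydrogens; the formal charges are gone.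

On geometries from B3LYP-D3(BJ)/def2-SVP throughout: electronic energies in the gas phase, with barriers from the separated molecules. +7.6 kcal/mol: by so much this step's barrier moves from B3LYP-D3(BJ)/def2-SVP, 2.6 kcal/mol, to ωB97M-V/def2-TZVP, 10.2 kcal/mol. Among the 44 steps of its class computed alike the median move is +7.1 kcal/mol; between +6.5 kcal/mol and +8.5 kcal/mol lie eight of ten: this step lies inside that span. A next step of this class computed alike: its barrier at B3LYP-D3(BJ)/def2-SVP plus the class's median, give or take 1.4 kcal/mol, is what to expect at ωB97M-V/def2-TZVP: it held in eight of ten or more of these steps. Held against this step: the sum, 9.7 kcal/mol, lies 0.5 kcal/mol from the barrier at ωB97M-V/def2-TZVP, 10.2 kcal/mol: inside the allowance.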